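I read the drawing first: `CO[c:1]1[cH:6][cH:7]o[cH:2]1.CCOC(=O)C[CH:8]=[O:4]>>CCOC(=O)C[C@H:8]1[C@@H:7]2O[C@@H:2]([C:1](OC)=[CH:6]2)[O:4]1`. The methoxy group sits on C1, right beside C2. C2 and C7 flank the ring oxygen. C8 is the aldehyde carbon, double-bonded to O4, and one methylene links it to the ester group. Two bonds must form, C7-C8 and C2-O4. C8-O4 drops to a single bond. C6-C1 rises to a double bond, while C7-C6 and C1-C2 drop to single bonds. At the transition state the reacting atoms form a ring of six atoms, endo.

The step drawn here, read from left to right, is a hetero-Diels-Alder reaction of a diene with a heterodienophile.

Now the forecast made from these structures. The forecaster reasoned that the furan ring would be a weak diene and the aldehyde a weak partner. It thought the methoxy group and the ester group would each help, and that neither effect would be large. The forecaster expected a barrier above that of a simple furan with an ordinary carbon-carbon partner. It reasoned that trading two pi bonds for two sigma bonds would pay, and that the lost ring stabilization and the bicyclic skeleton would eat into that gain. The acetal carbon C2, with its two oxygens, should recover some energy. It expected the adduct to lie below the separated molecules in electronic energy.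

I need a real energy now. The setting, unless another is named: electronic energy, ωB97M-V/def2-TZVP//B3LYP-D3(BJ)/def2-SVP, the gas phase, with a barrier measured from the separated molecules. The saddle point stands at a 21.8 kcal/mol barrier at ωB97M-V/def2-TZVP//B3LYP-D3(BJ)/def2-SVP in the gas phase, in electronic energy, above the separated molecules. The blind forecast of 27.0 kcal/mol for the barrier in electronic energy above the separated molecules at ωB97M-V/def2-TZVP//B3LYP-D3(BJ)/def2-SVP in the gas phase proved 5.2 kcal/mol too high.

I go through the kinds of energy, one at a time. Zero-point energy comes first, with a 23.9 kcal/mol barrier at ωB97M-V/def2-TZVP//B3LYP-D3(BJ)/def2-SVP in the gas phase, in electronic energy with zero-point energy, above the separated molecules. Enthalpy comes next, with a 23.0 kcal/mol barrier at ωB97M-V/def2-TZVP//B3LYP-D3(BJ)/def2-SVP in the gas phase, in enthalpy, above the separated molecules. Then free energy: the calculation has a 37.6 kcal/mol barrier at ωB97M-V/def2-TZVP//B3LYP-D3(BJ)/def2-SVP in the gas phase, in free energy (harmonic, 1 atm), above the separated molecules.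

The treatment of low modes after Grimme places each vibration's entropy between that of a harmonic oscillator and that of a free rotor, closer to the rotor the softer the vibration, while zero-point energy and enthalpy stay harmonic. With it I write down a 38.4 kcal/mol barrier at ωB97M-V/def2-TZVP//B3LYP-D3(BJ)/def2-SVP in the gas phase, in free energy (low modes after Grimme, 1 atm), above the separated molecules.

The standard state is the last choice here. The harmonic treatment has a 35.7 kcal/mol barrier at ωB97M-V/def2-TZVP//B3LYP-D3(BJ)/def2-SVP in the gas phase, in free energy (harmonic, 1 M), above the separated molecules. The Grimme treatment has a 36.5 kcal/mol barrier at ωB97M-V/def2-TZVP//B3LYP-D3(BJ)/def2-SVP in the gas phase, in free energy (low modes after Grimme, 1 M), above the separated molecules.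

Now I keep the geometries and change the method. Keeping the structures of the saddle point and of the minima on both sides as B3LYP-D3(BJ)/def2-SVP gave them, the barrier in electronic energy above the separated molecules in the gas phase is 19.6 kcal/mol at B3LYP-D3(BJ)/def2-SVP, 26.2 kcal/mol at B3LYP/6-31G(d), 18.7 kcal/mol at PBE0-D3(BJ)/def2-TZVP, 21.3 kcal/mol at ωB97X-D/def2-SVP and 21.8 kcal/mol at ωB97M-V/def2-TZVP.

I set each method against the one that made the geometries. Going from B3LYP-D3(BJ)/def2-SVP to B3LYP/6-31G(d)//B3LYP-D3(BJ)/def2-SVP, in electronic energy in the gas phase, raises the barrier, counted from the separated molecules, by 6.6 kcal/mol. Going from B3LYP-D3(BJ)/def2-SVP to ωB97X-D/def2-SVP//B3LYP-D3(BJ)/def2-SVP, in electronic energy in the gas phase, raises the barrier, counted from the separated molecules, by 1.7 kcal/mol. Going from B3LYP-D3(BJ)/def2-SVP to PBE0-D3(BJ)/def2-TZVP//B3LYP-D3(BJ)/def2-SVP, in electronic energy in the gas phase, moves the barrier, counted from the separated molecules, by 0.9 kcal/mol: the two values count as about the same.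

Where does the step lead? The path has a reaction energy of 3.1 kcal/mol at ωB97M-V/def2-TZVP//B3LYP-D3(BJ)/def2-SVP in the gas phase, in electronic energy, between the minima at the two ends of the path. I also note a reaction energy of 10.2 kcal/mol at B3LYP-D3(BJ)/def2-SVP in the gas phase, in electronic energy, between the minima at the two ends of the path. The free molecules show a reaction energy of -6.5 kcal/mol at ωB97M-V/def2-TZVP//B3LYP-D3(BJ)/def2-SVP in the gas phase, in electronic energy, between the separate, relaxed molecules of the two sides. The blind forecast of -8.0 kcal/mol for the reaction energy in electronic energy between the separate, relaxed molecules of the two sides at ωB97M-V/def2-TZVP//B3LYP-D3(BJ)/def2-SVP in the gas phase proved 1.5 kcal/mol too low, which counts as a hit.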